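The forecaster saw only the structures and the bonds that change, and it saw no computed number. The reaction is `O(C)c1c(ccc(OC)c1)-c1[nH]c(cc(c1)-[c:3]1[cH:8][c:1](c(OC)cc1)OC)=O.[CH3:9]>>c1(-c2c(cc(OC)cc2)OC)cc([C:3]2C=CC(OC)=[C:1](OC)[C@H:8]2[CH3:9])cc(=O)[nH]1`. The methyl radical carbon C9 bonds to C8, a ring carbon that bears hydrogen and stands between C1 and C3. The new bond C8-C9 forms. Both C3-C8 and C1-C8 lie in the ring and drop to single bonds in the product. As drawn, the step is an addition of a small carbon radical to a ring carbon of a six-membered aromatic ring.

The forecaster reasoned that the ring would give up its aromatic character for a strong carbon-carbon bond, so that the step should clearly release energy. That balance should place the transition state fairly early, with the incoming carbon expected to stand far from the ring. Methyl addition to benzene would be the natural comparison for the barrier. The forecaster argued that the pyridone ring on C3 could spread the developing spin into its pi system and lower the barrier slightly. It thought the twist between the two rings would limit that help. The methoxy groups should offer little polar help to a roughly neutral methyl radical. The forecaster judged that the two substituted neighbours of C8 would impose a small penalty. Attack from above the ring plane should keep that penalty mild. The forecaster assumed that dispersion attraction to the large pi system would also lower the energy slightly. It concluded that the barrier should lie a little below that of benzene. The forming bond should have the length typical of an early radical addition to an arene.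

The scale is gas-phase electronic energy, from the isolated molecules. Energies and geometries are those of the neural network potential OrbMol v2.

For the overall step, the computation returns a reaction energy that comes to -16.3 kcal/mol between the isolated, relaxed molecules of both sides. The addition itself has a barrier of 8.1 kcal/mol; the blind guess of 7.0 kcal/mol for the barrier proved 1.1 kcal/mol too low. The path was followed from one starting conformer.

The geometry comes next. The two ring bonds at C8 show C3-C8 of length 1.40 Å in the path's first minimum and a C1-C8 distance of 1.38 Å at the path's reactant end. Next come a C3-C8 distance of 1.43 Å in the transition state and a C1-C8 distance of 1.41 Å at the transition state. The same two bonds then show a C3-C8 separation of 1.51 Å at the product end of the path and a C1-C8 distance of 1.50 Å at the product end, beside C8-C9 measuring 1.55 Å at the path's product end. The bond that forms shows C8-C9 of length 2.20 Å in the transition structure; the guess of 2.30 Å for C8-C9 was 0.10 Å too long. The potential was built to copy ωB97M-V/def2-TZVPD. To agree with DFT on steps of this kind, the energy of the separated reactants was raised by four tenths of a kcal/mol.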